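`[CH:6]#[N+:4][CH2-:7].N#CC[CH:3]=[CH2:1]>>N#CC[C@@H:3]1[CH2:7][N:4]=[CH:6][CH2:1]1`

`[CH:6]#[N+:4][CH2-:7].C1CC1[CH:3]=[CH2:1]>>C1CC1[C@@H:3]1[CH2:7][N:4]=[CH:6][CH2:1]1`

Each of the two reactions drawn here, read from left to right, is a 1,3-dipolar cycloaddition of a nitrile ylide to an alkene.

One change separates the two drawings: the group on C3, a cyanomethyl group in the cyanomethyl member and a cyclopropyl group in the cyclopropyl member. The ylide is the same in both: N4 stands in the middle, C6 carries one hydrogen, and C7 is the methylene end. Each partner is a terminal alkene, with C1 as its methylene end and C3 as the carbon bearing the group. Same bond changes for both members: C6-C1 forms, C7-C3 forms, C1-C3 drops to a single bond, N4-C6 drops from a triple to a double bond, and no bond breaks as drawn. So the changed group sits directly on an atom that gains a bond. The cyclopropyl group is a three-membered carbon ring. Each product is a five-membered imine ring with one nitrogen. Going round it: C3, C7, N4, C6, C1. The group stays on C3, now a ring carbon.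

Two barriers that lie 1.0 kcal/mol or less apart count as too close to call; a barrier means, for both members, the height above the separated molecules; the geometries come from the gas phase for both media; the barriers are given in electronic energy, all of them at B3LYP-D3(BJ)/def2-SVP.

The barriers in the gas phase are 3.2 kcal/mol for the cyanomethyl member and 6.2 kcal/mol for the cyclopropyl member, a gap of 3.0 kcal/mol with the cyanomethyl member as the lower.

In a conductor-like polarizable continuum model of acetonitrile one finds a barrier of 5.7 kcal/mol for the cyanomethyl member and of 8.7 kcal/mol for the cyclopropyl member; between the two lies a gap of 3.0 kcal/mol, the cyanomethyl member being the lower.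

The barriers move by +2.5 kcal/mol for the cyanomethyl member and by +2.5 kcal/mol for the cyclopropyl member between the gas phase and the conductor-like model of acetonitrile; the gap, the cyclopropyl member's barrier less the cyanomethyl member's, stays at +3.0 kcal/mol: unchanged to the tenth.

Taking the counted pairs of the class together, 84 pairs of 96 reactions, a gap moves by 0.5 kcal/mol in the median where a barrier moves by 1.9 kcal/mol (sizes alone), and by 1.0 kcal/mol or less in eight pairs of ten; the order that is called in the gas phase, in 57 pairs, stands in the conductor-like model of acetonitrile in 51, is turned round in none and is too close to call in 6; the class's count takes in this pair too.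

Turning to a further pair of the class, the estimate of the gap in the conductor-like model of acetonitrile is the gap in the gas phase, to within 1.0 kcal/mol in eight cases of ten; a single barrier is another matter: its median move, 1.9 kcal/mol, is at least twice the gap's, 0.5 kcal/mol; these numbers are on the change of medium alone, not on how true the continuum model is.

This pair's gap moves by 0.0 kcal/mol, within the allowance of 1.0 kcal/mol; the pair's order holds: the cyanomethyl member has the lower barrier in the gas phase and in the conductor-like model of acetonitrile.

How often such an estimate holds was counted on some computed cases of the class; for further cases it may hold less often.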